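What has to be made and broken in `N#Cc1cccc(C[S:8][O:6][CH2:7][C:3]#[CH:9])c1>>N#Cc1cccc(C[S@@:8]([CH:9]=[C:3]=[CH2:7])=[O:6])c1`, and how high is the barrier of this step?

The bond C9-S8 has to be made and the bond C7-O6 has to be broken. As drawn, from left to right, this step is a [2,3]-sigmatropic rearrangement of a propargylic sulfenate to an allenyl sulfoxide.

Look at the reactant from the sulfur end. S8 carries two single bonds: one to O6 and one to the methylene carbon of a benzyl group. That group has a benzene ring of six carbons, and the cyano group stands meta to the methylene carbon on the ring. No bond of the ring or of the cyano group changes in this step. O6 is bonded onward to C7, a methylene carbon with two hydrogens. C7 is bonded to C3, which bears no hydrogen, and C3 is joined by a triple bond to C9, the end of the chain, which bears one hydrogen. So the reacting atoms run in a chain S8, O6, C7, C3, C9, and the two ends of that chain, S8 and C9, are the atoms that the new bond joins.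

In the transition state the reacting atoms form a ring of five atoms. As drawn, C7-O6 breaks and C9-S8 forms. C3-C7 rises to a double bond, O6-S8 rises to a double bond, and C9-C3 drops from a triple to a double bond.

In the product, S8 bears O6 by a double bond, the benzyl methylene carbon and C9, and it is drawn with a defined configuration. C3 now stands between two double bonds, with one hydrogen on C9 and two on C7.

Electronic energies in the gas phase, barriers from the reactant at its lowest located minimum; both levels on geometries from B3LYP-D3(BJ)/def2-SVP.

This step's barrier reads 22.1 kcal/mol at B3LYP-D3(BJ)/def2-SVP and 17.8 kcal/mol at B3LYP-D3(BJ)/def2-TZVP, a move by -4.3 kcal/mol.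

Over 66 steps of the class, computed alike, that change has a median of -5.2 kcal/mol; its middle eight tenths run from -6.0 kcal/mol to -4.3 kcal/mol: this step lies at the upper edge of that span.

Add the class's median to a barrier at B3LYP-D3(BJ)/def2-SVP: in eight of ten or more of these steps the sum lay within 0.9 kcal/mol of the barrier at B3LYP-D3(BJ)/def2-TZVP; on a next step of the class allow for as much.

On this step itself 22.1 kcal/mol with the median added gives 16.9 kcal/mol, 0.9 kcal/mol from the 17.8 kcal/mol at B3LYP-D3(BJ)/def2-TZVP: within that allowance; taken as it is, the barrier at B3LYP-D3(BJ)/def2-SVP misses that at B3LYP-D3(BJ)/def2-TZVP by 4.3 kcal/mol; this step is itself among the 66 steps counted.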